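`F[CH2:2]/[CH:11]=[CH:9]\[CH:5]=[CH:4]/[CH:10]=[CH2:8]`

The bonds to be made and broken, H2-C8 and H2-C2, are what you look for in `F[CH2:2]/[CH:11]=[CH:9]\[CH:5]=[CH:4]/[CH:10]=[CH2:8]>>F/[CH:2]=[CH:11]/[CH:9]=[CH:5]\[CH:4]=[CH:10]/[CH3:8]`. The step drawn here, read from left to right, is a [1,7]-sigmatropic hydrogen shift.

What is the reactant? Start at the fluorine. It sits on C2, a saturated carbon that also carries two hydrogens, and one of these is H2. From C2 the chain continues through C11, C9, C5, C4 and C10 to C8, which gives seven carbon atoms in an open chain. As drawn, neither molecule has a ring, and neither carries a formal charge. The reactant has three double bonds: C11-C9, C5-C4 and C10-C8. C11-C9 and C5-C4 are drawn cis, and C8 is a methylene end.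

Where does H2 end up? H2-C2 breaks at the fluorinated end of the chain, and H2-C8 forms at the methylene end. Both changes belong to the same step, and the two carbons between which H2 changes partners are the two ends of the seven-carbon chain.

And what happens to the bonds in between? C2-C11 rises to a double bond, C9-C5 rises to a double bond, and C4-C10 rises to a double bond. C11-C9 drops to a single bond, C5-C4 drops to a single bond, and C10-C8 drops to a single bond.

What is new in the product? C8 now bears three hydrogens as a methyl group, and C2 bears the fluorine and one hydrogen on a double-bonded carbon, with the fluorine drawn trans to the chain.

B3LYP-D3(BJ)/def2-SVP, gas phase, for energies, geometries and harmonic frequencies alike; in this class one molecule passes through the saddle point, and both barriers count from the reactant at its lowest located minimum. Added here is the change in zero-point energy, the energy that a molecule's vibrations keep even at absolute zero. This reaction's barrier: 20.3 kcal/mol in electronic energy, 17.7 kcal/mol with zero-point energy; the correction is -2.6 kcal/mol. In the 333 reactions counted for this class the median correction is -2.6 kcal/mol, four in five from -3.0 kcal/mol to -2.2 kcal/mol. Taking 2.6 kcal/mol off the electronic barrier of each of these reactions gave the one with zero-point energy to within 0.4 kcal/mol in at least four cases in five: the margin to keep. Here: 20.3 kcal/mol less 2.6 kcal/mol leaves 17.7 kcal/mol, against 17.7 kcal/mol computed: 0.0 kcal/mol apart, inside the margin.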